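Start with what the forecaster could see: two drawn molecules, the bonds that change between them and the method of the calculation to come, and none of its numbers. The step as drawn is `C[N:2]=[N+:8]=[N-:5].C[C:3]#[C:6]c1ccco1>>C[n:2]1[n:8][n:5][c:6](-c2ccco2)[c:3]1C`. The step drawn here, read from left to right, is a 1,3-dipolar cycloaddition of an azide to an alkyne. Partner A is `C[N:2]=[N+:8]=[N-:5]`, which bears N2, N5 and N8, and partner B is `C[C:3]#[C:6]c1ccco1`, which bears C3 and C6.

Read the drawing from left to right. N2 carries a methyl group, N8 sits in the middle of the azide chain, and N5 is its open end. C3 carries a methyl group and C6 carries the furan ring. Two bonds form, N2-C3 and N5-C6, and they close a new ring of five atoms: N2, N8, N5, C6 and C3. The furan ring and both methyl groups come through the step untouched in the drawing.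

The forecaster reasoned that the two partners would overlap poorly in their frontier orbitals. It argued that no strong pairing of donor and acceptor would help them along. The forecaster reasoned that a group on each alkyne carbon would add to the cost. It expected a slow step, and it guessed a figure for the climb above the complex of the two partners.

The forecaster then turned to the two forming bonds. It reasoned that C6, with its conjugated furan ring, would be the more polarizable end of the alkyne, and it mistook N5 for the more nucleophilic end of the azide, which is in fact the substituted nitrogen, N2. It expected N5-C6 to be the shorter of the two at the transition state, and it thought the methyl groups on N2 and C3 would keep N2-C3 longer. The forecaster pictured both forming bonds as still long and the ring as still unfinished at that point, and it concluded that the transition state would be central.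

Now to the calculation. The saddle point carries a single imaginary frequency of 392i cm-1. How long are the new bonds at the top of the climb? The optimised structure has an N2-C3 distance of 2.18 Å at the transition state. The forecast of 2.30 Å for N2-C3 turned out 0.12 Å too long, which counts as a hit. The partner bond comes out with an N5-C6 distance of 2.23 Å. The forecast of 2.15 Å for N5-C6 turned out 0.08 Å too short, which counts as a hit. For comparison, the computed path ends with an N2-C3 distance of 1.36 Å at the product end of the path and an N5-C6 distance of 1.37 Å. In the motion across the saddle point, of the stretching of the two forming bonds in the imaginary mode, N2-C3 makes up 44%.

By bond order is meant the Wiberg bond order in the IAO basis, by charge the IAO charge, at B3LYP-D3(BJ)/def2-SVP. How far have the bonds come at that point? The two new contacts show N2-C3 with a bond order of 0.27 at the transition state and N5-C6 with a bond order of 0.27. The bonds of the starting framework show N2-N8 with a bond order of 1.45, N8-N5 with a bond order of 2.15 and C3-C6 with a bond order of 2.38. N2-C3 has covered 22% of the way to its product bond order, and N5-C6 has covered 21% of the way to its product bond order. The two forming bonds have made 21% of their change in bond order on average. The blind forecast that the transition state would be central does not hold: the saddle point is early. The path has a single stage, and along the path N2-C3 and N5-C6 change together. At the transition state, N2-C3 and N5-C6 are about equally far along, with a synchronicity of 0.98 at the transition state.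

That leaves the energies. The level is ωB97M-V/def2-TZVP//B3LYP-D3(BJ)/def2-SVP in the gas phase, the energies are given in electronic energy with zero-point energy and a barrier is counted from the complex of the two partners, unless something else is named. What do the frontier orbitals of the two partners look like? Partner A has the HOMO of partner A at -7.0 eV at B3LYP-D3(BJ)/def2-SVP and the LUMO of partner A at -0.8 eV at B3LYP-D3(BJ)/def2-SVP. Partner B has the HOMO of partner B at -5.9 eV at B3LYP-D3(BJ)/def2-SVP and the LUMO of partner B at -0.6 eV at B3LYP-D3(BJ)/def2-SVP. The gap from the HOMO of partner B to the LUMO of partner A at B3LYP-D3(BJ)/def2-SVP, 5.1 eV, is smaller than the gap from the HOMO of partner A to the LUMO of partner B at B3LYP-D3(BJ)/def2-SVP, 6.4 eV.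

What does it cost to bring the two partners into shape? The electronic distortion energy of partner B at B3LYP-D3(BJ)/def2-SVP in the gas phase, 11.6 kcal/mol, is smaller than that of partner A, 16.9 kcal/mol. Once distorted, they meet with an electronic interaction energy of -12.1 kcal/mol between the two distorted partners at the transition state at B3LYP-D3(BJ)/def2-SVP in the gas phase. The 16.9 kcal/mol of electronic energy to distort partner A, the 11.6 kcal/mol of electronic energy to distort partner B and the electronic interaction energy of -12.1 kcal/mol between them add up to the barrier of 16.4 kcal/mol in electronic energy above the separated molecules at B3LYP-D3(BJ)/def2-SVP in the gas phase.

And the whole step, from end to end? The calculation reports a reaction energy that comes to -64.8 kcal/mol between the minima at the two ends of the path, in electronic energy with zero-point energy at ωB97M-V/def2-TZVP//B3LYP-D3(BJ)/def2-SVP in the gas phase. Last comes a barrier that comes to 26.2 kcal/mol above the complex of the two partners, in electronic energy with zero-point energy at ωB97M-V/def2-TZVP//B3LYP-D3(BJ)/def2-SVP in the gas phase. The blind forecast of 26.0 kcal/mol for the barrier in electronic energy with zero-point energy above the complex of the two partners at ωB97M-V/def2-TZVP//B3LYP-D3(BJ)/def2-SVP in the gas phase turned out 0.2 kcal/mol too low, which counts as a hit.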